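What the forecaster could see was the two drawn molecules, the product, and which bonds change; what it could not see was any energy, any length, any bond order. To name the players: partner A is `OC1[CH2:3][CH:7]1[OH:5]`, which bears C3, O5, C7 and H5, and partner B is `[NH:4]=[C:2]=O`, which bears C2 and N4. Partner A is a three-membered carbon ring with a hydroxyl group on each of two ring carbons. Partner B is a short chain of three heavy atoms with carbon in the middle. In the product `[NH2:4][C:2](=O)[CH2:3]C(O)[CH:7]=[O:5]` the ring is gone. C3-C2 forms and N4-H5 forms, while C3-C7 breaks and O5-H5 breaks. The atoms C3, C7, O5, H5, N4 and C2 can be joined up in a loop, so all of this can happen in a single pass.

From the structures the forecaster reasoned that the ring bond would have to stretch a good deal before C3 could hand its electrons to C2. It thought that the hydroxyl hydrogen would have to be partly on its way to nitrogen to make O5 push electrons toward C7. On both counts it expected an uncatalysed climb of middling height. The forecaster judged that the energy released would keep the saddle point from lying late, and it pictured the hydrogen shift and the ring opening both midway, which it thought should give a central saddle point. The ring bond was expected to be clearly stretched from its ring value, and the new bond from nitrogen to hydrogen was expected to be somewhat stretched against a normal one.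

Now to the optimised structure. The reacting atoms do form a ring of six atoms at the saddle point, and the vibration that carries the system over it has a single imaginary frequency of 652i cm-1. The ring bond comes up for inspection with C3-C7 measuring 1.51 Å at the reactant end of the path and then C3-C7 measuring 1.79 Å at the transition state. The forecast of 2.00 Å for C3-C7 came out 0.21 Å too long. The new carbon-carbon contact shows C3-C2 measuring 1.98 Å. On the hydrogen side, the calculation has O5-H5 measuring 0.97 Å at the reactant end of the path and O5-H5 measuring 1.01 Å at the transition state. The nitrogen end is found with N4-H5 measuring 1.78 Å. On that distance, the forecast of 1.35 Å for N4-H5 came out 0.43 Å too short.

How far has each bond come? A word on the yardstick: bond orders are Wiberg bond orders in the IAO basis and charges are IAO charges, at B3LYP-D3(BJ)/def2-SVP. For the carbon skeleton, C3-C2 stands at 44% of its change in bond order at the transition state, and C3-C7 stands at 38% of its change in bond order. For the hydrogen shift, O5-H5 stands at 15% of its change in bond order, and N4-H5 stands at 13% of its change in bond order. As for the sequence, along the path N4-H5 lags behind C3-C2, and along the path O5-H5 lags behind C3-C7. Over all four, the four forming and breaking bonds have made 28% of their change in bond order on average at the transition state. As to where the saddle point lies, the blind forecast that the transition state would be central does not hold: the saddle point is early.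

Electrons move between the two molecules as well: partner A has given up 0.27 e of charge at the transition state.

What does it cost to get there? The convention comes ahead of the energies: barriers are counted from the complex of the two partners; unless something else is named they are given in electronic energy, in the gas phase, at ωB97M-V/def2-TZVP//B3LYP-D3(BJ)/def2-SVP. Bending the molecules into shape is one part of the bill: the electronic distortion energy of partner A at B3LYP-D3(BJ)/def2-SVP in the gas phase, 40.8 kcal/mol, is larger than that of partner B, 28.5 kcal/mol. Against this stands an electronic interaction energy of -30.8 kcal/mol between the two distorted partners at the transition state at B3LYP-D3(BJ)/def2-SVP in the gas phase. The path ends at the amide aldehyde with a reaction energy in electronic energy between the minima at the two ends of the path at ωB97M-V/def2-TZVP//B3LYP-D3(BJ)/def2-SVP in the gas phase that comes to -33.7 kcal/mol. A second functional on the same structures returns a barrier of 46.6 kcal/mol in electronic energy above the complex of the two partners at M06-2X/def2-TZVP//B3LYP-D3(BJ)/def2-SVP in the gas phase. The climb itself comes out as a barrier of 46.4 kcal/mol in electronic energy above the complex of the two partners at ωB97M-V/def2-TZVP//B3LYP-D3(BJ)/def2-SVP in the gas phase. The blind forecast of 27.0 kcal/mol for the barrier in electronic energy above the complex of the two partners at ωB97M-V/def2-TZVP//B3LYP-D3(BJ)/def2-SVP in the gas phase came out 19.4 kcal/mol too low.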